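Student: Which bonds change in this step, and how far does its barrier depend on the kind of calculation?

Tutor: Let us read the groups off the drawing, atom by atom: `C[CH:7](C)[C:4](C)(C)[Se@:2](C)=[O:3]>>C[C:7](C)=[C:4](C)C.C[Se:2][OH:3]`. As drawn, from left to right, this step is a selenoxide syn elimination.

The heart of the reactant, `C[CH:7](C)[C:4](C)(C)[Se@:2](C)=[O:3]`, is the pair of bonded carbons C4 and C7. C4 carries two methyl groups, C7 and the selenium atom Se2, and it has no hydrogen. C7 carries two methyl groups, C4 and one hydrogen, H7. Se2 carries C4, a methyl group of its own and a doubly bound oxygen, O3. The drawing also marks Se2 as a stereocentre. So the oxygen on selenium and the hydrogen on the neighbouring carbon are the two ends of the change, with C4 and C7 between them.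

Now take the bonds one at a time. Two bonds break: H7-C7 and C4-Se2. One bond forms: H7-O3. H7 therefore passes from carbon to oxygen within the one molecule, and selenium parts from carbon at C4. C7-C4 rises to a double bond, and Se2-O3 drops to a single bond. The methyl groups take no part in any of this: the four on C7 and C4 and the one on Se2 keep their places.

One molecule enters the step and two leave it. The alkene `C[C:7](C)=[C:4](C)C` holds the new double bond, with two methyl groups on each of C7 and C4. In the selenium product `C[Se:2][OH:3]`, Se2 bears its methyl group and O3, and O3 bears the former H7.

Barriers from the reactant at its lowest located minimum, in electronic energy, in the gas phase, on geometries optimised at B3LYP-D3(BJ)/def2-SVP. 25.8 kcal/mol at M06-2X/def2-TZVP, 26.1 kcal/mol at ωB97M-V/def2-TZVP: this step's barrier moves by +0.3 kcal/mol between the two. Its class, 62 steps computed alike, has a median of +0.8 kcal/mol for that change, with eight of ten from +0.4 kcal/mol to +1.1 kcal/mol: this step lies under the lower end of that span. Add the class's median to a barrier at M06-2X/def2-TZVP: in eight of ten or more of these steps the sum lay within 0.4 kcal/mol of the barrier at ωB97M-V/def2-TZVP; on a next step of the class allow for as much. This step's own sum, 26.6 kcal/mol, misses its barrier at ωB97M-V/def2-TZVP by 0.5 kcal/mol: more than the allowance; without the median added the miss is 0.3 kcal/mol; this step is itself among the 62 steps counted.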